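`CC(=O)/[CH:8]=[N+:5](/C)[O-:9].C1[CH:1]=[CH:3]1`

On one side of this step stands a nitrone. An acetyl group sits directly on C8, which also carries one hydrogen, and a methyl group sits on N5. C8 and N5 share a double bond, and as drawn the acetyl and methyl groups stand on opposite sides of it. N5 bears a formal positive charge, and O9, joined to N5 by a single bond and to nothing else, bears a formal negative one. On the other side stands a cyclopropene: a ring of three carbons in which C1 and C3 are the two alkene carbons, each with one hydrogen, and the third ring atom is an unlabelled methylene. No other group sits on C1 or C3, and the two carbons are equivalent as drawn.

The reaction as drawn is `CC(=O)/[CH:8]=[N+:5](/C)[O-:9].C1[CH:1]=[CH:3]1>>CC(=O)[C@H:8]1[N:5](C)[O:9][C@@H:3]2C[C@H:1]12`. Reading across the arrow, C8 is bonded to C1 and O9 to C3 in the product, so two bonds form, and a new ring closes through C8, N5, O9, C3 and C1. The acetyl group stays on C8 and the methyl group stays on N5, which now has three single bonds and no formal charge. The methylene remains joined to both C1 and C3, so the ring of three carbons stays in the product, and C1 and C3 belong to both rings of the bicyclic skeleton. C8, C1 and C3 each keep one hydrogen and carry a defined configuration in the drawn product. At the saddle point the reacting atoms form a ring of five atoms, and the shape is endo, with the acetyl carbonyl group s-trans to the C8-N5 double bond.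

Each number in a solvent rests on single points at the gas-phase geometries, in electronic energy at B3LYP-D3(BJ)/def2-SVP, and is set against the gas phase; the barrier is counted from the complex of the two partners; up to 0.5 kcal/mol counts as about the same. For this step, the calculation finds a barrier of 8.7 kcal/mol in the gas phase. In the conductor-like model acetonitrile raises the barrier by 0.9 kcal/mol and toluene raises it by 0.5 kcal/mol: the second counts as about the same as in the gas phase. In SMD acetonitrile raises the barrier by 0.9 kcal/mol and toluene raises it by 0.6 kcal/mol. The conductor-like model and SMD lie within 0.5 kcal/mol of each other in the barrier, for each solvent. By charge is meant the IAO charge. The labelled atoms are C8, N5 and O9 of the nitrone and the alkene carbons C1 and C3 of the cyclopropene; at them C8-C1 and O9-C3 form, C8-N5 drops to a single bond and C1-C3 drops to a single bond. The labelled atoms bear 0.21 e less charge, whatever its sign, at the transition state than at the reactant end of the path. In every 100 steps computed alike whose labelled atoms bear over 0.10 e less charge, signs aside, at the transition state, acetonitrile in the conductor-like model lowers the barrier in 31, raises it in 34 and leaves it about the same in 35: this step belongs to the 34 with the higher barrier; in SMD acetonitrile raises this step's barrier.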